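The forecaster could see the structures, the bonds that change, the level and the medium, and it could see no number of the calculation. Let us put on the board what it had: `N#CC[C:2]#[N+:5][S-:4].CS[CH:7]=[CH2:3]>>CS[C@@H:7]1[S:4][N:5]=[C:2](CC#N)[CH2:3]1`. As drawn, from left to right, this step is a 1,3-dipolar cycloaddition of a nitrile sulfide to an alkene. On the left, partner A is `N#CC[C:2]#[N+:5][S-:4]`, which bears C2, S4 and N5, and partner B is `[CH2:3]=[CH:7]SC`, which bears C3 and C7. C2 carries the cyanomethyl group, C7 carries the methylthio group, and C3 is the unsubstituted end of the alkene. Two bonds form, C2-C3 and S4-C7. The product is a five-membered ring.

Now let us follow the forecaster from those drawings toward a barrier. The forecaster reasoned that a nitrile sulfide is a short-lived dipole of high energy, so the electronic barrier should be low. It reasoned that joining two molecules in the gas phase should add an entropic penalty to the free energy barrier. Next come the lengths. The forecaster pictured C3 as the nucleophilic end of the alkene and C2 as the electrophilic end of the dipole. The forecaster thought the cyanomethyl group should activate C2, and it expected the C2-C3 contact to be well developed at the transition state. It reasoned that sulfur is large and that C7 carries the methylthio group, so the S4-C7 contact should be long. The forecaster judged the step strongly exergonic, and it concluded that the transition state should be early.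

That is everything we can draw from the structures, so let us turn to the calculation. We start with a convention for the board: barriers are counted from the separated molecules; unless something else is named they are given in free energy (harmonic, 1 atm), in the gas phase, at ωB97M-V/def2-TZVP//B3LYP-D3(BJ)/def2-SVP. How high is the climb? In the calculation, the barrier in free energy (harmonic, 1 atm) above the separated molecules in the gas phase, always with the saddle point and the minima on both sides as optimised at B3LYP-D3(BJ)/def2-SVP, comes to 12.0 kcal/mol at B3LYP-D3(BJ)/def2-SVP, 12.0 kcal/mol at B3LYP-D3(BJ)/6-31G(d), 17.3 kcal/mol at M06-2X/6-311+G(d,p), 19.0 kcal/mol at ωB97X-D/def2-TZVP and 18.1 kcal/mol at ωB97M-V/def2-TZVP. The blind forecast of 23.0 kcal/mol for the barrier in free energy (harmonic, 1 atm) above the separated molecules at ωB97M-V/def2-TZVP//B3LYP-D3(BJ)/def2-SVP in the gas phase was 4.9 kcal/mol too high. For the whole step, we write down a reaction energy in free energy (harmonic, 1 atm) between the separate, relaxed molecules of the two sides at ωB97M-V/def2-TZVP//B3LYP-D3(BJ)/def2-SVP in the gas phase that comes to -41.9 kcal/mol.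

What does the climb ask of each molecule? The electronic distortion energy of partner A at B3LYP-D3(BJ)/def2-SVP in the gas phase, 9.8 kcal/mol, is larger than that of partner B, 3.2 kcal/mol. Against that distortion stands an electronic interaction energy of -14.5 kcal/mol between the two distorted partners at the transition state at B3LYP-D3(BJ)/def2-SVP in the gas phase. We can also look at the frontier orbitals of the two partners. The gap from the HOMO of partner B to the LUMO of partner A at B3LYP-D3(BJ)/def2-SVP, 4.7 eV, is smaller than the gap from the HOMO of partner A to the LUMO of partner B at B3LYP-D3(BJ)/def2-SVP, 6.4 eV.

Let us go to the saddle point itself, which has a single imaginary frequency of 286i cm-1. The path runs in one stage. In the motion across the saddle, C2-C3 makes up 86% of the stretching of the two forming bonds in the imaginary mode, and S4-C7 makes up 14% of the stretching of the two forming bonds in the imaginary mode. Where do the new contacts stand? On the carbon side, the optimised structure has a C2-C3 distance of 2.21 Å at the transition state. The forecast of 2.20 Å for C2-C3 was 0.01 Å too short, which counts as a hit. On the sulfur side, we find an S4-C7 distance of 3.12 Å. The forecast of 2.55 Å for S4-C7 was 0.57 Å too short. For comparison, we can write the closed ring beside these, with a C2-C3 distance of 1.52 Å at the product end of the path and an S4-C7 distance of 1.86 Å.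

Distances alone leave one question open: how far has each bond come? Another convention belongs on the board here: the bond orders are of Wiberg's kind, in the IAO basis and the charges are IAO charges, at B3LYP-D3(BJ)/def2-SVP. The two new bonds appear with C2-C3 with a bond order of 0.28 at the transition state and S4-C7 with a bond order of 0.17. The old multiple bonds of the two partners stand with C2-N5 with a bond order of 2.20 and C3-C7 with a bond order of 1.62. The bond order of C2-C3 at the transition state, 0.28, is larger than that of S4-C7, 0.17. As for the sequence, along the path S4-C7 lags behind C2-C3. In terms of progress, C2-C3 has made 29% of its change in bond order at the transition state, and S4-C7 has made 17% of its change in bond order. On average the two forming bonds stand at 23% of their change in bond order. The blind forecast that the transition state would be early holds: the transition state is early.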